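`C[CH:1]1[N:5](N)[O:6][CH2:8][CH2:9]1`

A: Start with the ring of reacting atoms at the saddle point: five of them, C1, N5, O6, C8 and C9. The step is `C[CH:1]1[N:5](N)[O:6][CH2:8][CH2:9]1>>C/[CH:1]=[N+:5](\N)[O-:6].[CH2:8]=[CH2:9]`.

B: Read the reactant for me.

A: In `C[CH:1]1[N:5](N)[O:6][CH2:8][CH2:9]1` the atom C1 bears a methyl group and N5 bears an amino group. O6 links N5 to the methylene C8, and C9 links C8 back to C1.

B: Which bonds go?

A: C1-C9 breaks and C8-O6 breaks. That sets free `[CH2:8]=[CH2:9]`, in which C8-C9 rises to a double bond. What stays is `C/[CH:1]=[N+:5](\N)[O-:6]`, where C1-N5 rises to a double bond, N5 carries a formal positive charge and O6 a formal negative one.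

B: So one molecule becomes two, in a single step. How high is the climb, and how much does the number move with the level at which the energy is taken?

A: The convention comes ahead of any energy: the level is B3LYP-D3(BJ)/def2-SVP in the gas phase and the energies are given in electronic energy, unless something else is named; a barrier is counted from the minimum at the reactant end of the path. The saddle point and the minima on both sides were optimised there. The other two levels are single points on those structures.

B: Then give me the shifts ahead of the barriers themselves. What happens at the level that stands closest in name?

A: The calculation gives this much: going from B3LYP-D3(BJ)/def2-SVP to B3LYP/def2-SVP//B3LYP-D3(BJ)/def2-SVP, in electronic energy in the gas phase, moves the barrier, counted from the minimum at the reactant end of the path, by 0.7 kcal/mol, which counts as about the same.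

B: And at the remaining level?

A: There the calculation finds that going from B3LYP-D3(BJ)/def2-SVP to M06-2X/def2-TZVP//B3LYP-D3(BJ)/def2-SVP, in electronic energy in the gas phase, raises the barrier, counted from the minimum at the reactant end of the path, by 8.4 kcal/mol.

B: Now the barriers, in the same order of levels.

A: According to the calculation, the barrier in electronic energy above the minimum at the reactant end of the path in the gas phase, always with the saddle point and the minima on both sides as optimised at B3LYP-D3(BJ)/def2-SVP, comes to 39.0 kcal/mol at B3LYP-D3(BJ)/def2-SVP, 39.7 kcal/mol at B3LYP/def2-SVP and 47.4 kcal/mol at M06-2X/def2-TZVP.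

B: And the way from the reactant end of the path to the product end, what does that cost?

A: At the geometry's own level the calculation gives a reaction energy in electronic energy between the minima at the two ends of the path at B3LYP-D3(BJ)/def2-SVP in the gas phase that comes to 26.0 kcal/mol.

B: The other two?

A: Next comes a reaction energy in electronic energy between the minima at the two ends of the path at B3LYP/def2-SVP//B3LYP-D3(BJ)/def2-SVP in the gas phase that comes to 24.3 kcal/mol.

B: And the third?

A: For that one the calculation gives a reaction energy in electronic energy between the minima at the two ends of the path at M06-2X/def2-TZVP//B3LYP-D3(BJ)/def2-SVP in the gas phase that comes to 31.1 kcal/mol.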